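`COC(=O)C[N+:6](=[CH2:8])[O-:2].c1cncc([C:9]#[CH:3])c1`

We begin with the ring of five atoms in which the bonds change: O2, N6, C8, C3 and C9. On the board we have `COC(=O)C[N+:6](=[CH2:8])[O-:2].c1cncc([C:9]#[CH:3])c1>>COC(=O)C[N:6]1[CH2:8][CH:3]=[C:9](c2cccnc2)[O:2]1`.

Let us read the left side slowly. In `[CH2:8]=[N+:6]([O-:2])CC(=O)OC`, N6 carries a formal positive charge. It is double-bonded to C8, a methylene end, and single-bonded to O2, which carries a formal negative charge. A further methylene group links N6 to the ester group. The other partner, `[CH:3]#[C:9]c1cccnc1`, has a carbon-carbon triple bond: C3 bears a hydrogen and C9 bears the pyridine ring.

The step drawn here, read from left to right, is a 1,3-dipolar cycloaddition of a nitrone to an alkyne.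

Now the right side. C8 is bonded to C3 and O2 is bonded to C9, so the five atoms close into one ring, which holds N6 and O2 side by side. Two bonds form, C8-C3 and O2-C9. C8-N6 drops to a single bond. C3-C9 is drawn triple on the left and double on the right. The ester group and the pyridine ring stay outside the ring, each on the atom that bears it on the left.

To fix our terms, what follows is electronic energy at B3LYP-D3(BJ)/def2-SVP in the gas phase, with each barrier counted from the complex of the two partners, wherever nothing else is named. Charges are IAO charges and bond orders are Wiberg bond orders in the IAO basis.

On the way up, we keep our eyes on C8 and C3, and on O2 and C9. 24% into the stretch of the path in which the bonds change, the electronic energy at B3LYP-D3(BJ)/def2-SVP in the gas phase stands at 10.3 kcal/mol above the complex of the two partners; C8-C3 is 2.35 Å long (bond order 0.19), O2-C9 is 2.38 Å long (0.14).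

Where on the path does the transition state lie? The transition state comes at 37% of the stretch of the path in which the bonds change.

How high is that transition state? The calculation gives a barrier of 11.9 kcal/mol at B3LYP-D3(BJ)/def2-SVP in the gas phase, in electronic energy, above the complex of the two partners, and a barrier of 14.8 kcal/mol at ωB97M-V/def2-TZVP//B3LYP-D3(BJ)/def2-SVP in the gas phase, in electronic energy, above the complex of the two partners.

How far have the bond changes come there? Judged by how far the bond changes have come at the transition state, 29% on average (under 40% early, over 60% late), the transition state is early; the per cent of the stretch says where it lies on the way, which is another measure.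

Do C8-C3 and O2-C9 change together or one after the other? Along the path C8-C3 changes before O2-C9.

At what point of the stretch is each of the two bonds half changed? C8-C3 is half changed at 45% of the stretch of the path in which the bonds change, and O2-C9 is half changed at 61% of that stretch.

The path runs in one stage.

On the descent we read C8-C3 and O2-C9 again. 77% into the stretch of the path in which the bonds change, the electronic energy at B3LYP-D3(BJ)/def2-SVP in the gas phase stands at 14.3 kcal/mol below the complex of the two partners; C8-C3 is 1.60 Å long (bond order 0.92), O2-C9 is 1.84 Å long (0.70).

The path goes on beyond the point at 77% of that stretch: the energy there is still 32.7 kcal/mol above the minimum at the product end of the path.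

The step as a whole carries a -47.0 kcal/mol reaction energy at B3LYP-D3(BJ)/def2-SVP in the gas phase, in electronic energy, between the minima at the two ends of the path.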